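What sits at the reacting atoms of `CCO[C:2]1=[CH:5][CH:7]=[CH:4][S:6][C:9]1(C)C`? C9 bears two methyl groups and is bonded to S6 and to C2, and C2 bears the ethoxy group. The reaction as drawn is `CCO[C:2]1=[CH:5][CH:7]=[CH:4][S:6][C:9]1(C)C>>CCO[C:2](/[CH:5]=[CH:7]\[CH:4]=[S:6])=[C:9](C)C`. S6-C9 breaks. C9-C2 rises to a double bond, C5-C7 rises to a double bond, and S6-C4 rises to a double bond. C2-C5 drops to a single bond, and C7-C4 drops to a single bond.

As drawn, from left to right, this step is a six-electron ring opening of a 2H-thiopyran, in which the bond from sulfur to the saturated ring carbon breaks, to an open-chain thiocarbonyl compound with a cis middle double bond.

What energy balance would the structures lead one to expect? The forecaster reasoned that sulfur makes weak double bonds to carbon, so the open-chain product should lie above the closed ring. The forecaster expected the opening to offset this in part by relieving eclipsing of the methyl groups on C9 with the ethoxy group, a mistaken premise, since the product's C9-C2 double bond holds one methyl group eclipsed with the ethoxy oxygen. It thought the tetrasubstituted product alkene would cost something in return. Overall the opening should be uphill.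

And the saddle point? The forecaster expected the ethoxy group on C2 and the two methyl groups on C9 to stabilise the positive character developing at C9, though it was probably mistaken about the ethoxy group, which from C2 cannot donate to that charge by resonance. It reasoned that the carbon-sulfur double bond would form late, which would pull the saddle point toward the product. The barrier should then reflect the uphill balance together with the intrinsic height of such an opening.

How high is the saddle point, then? The level is ωB97M-V/def2-TZVP//B3LYP-D3(BJ)/def2-SVP in the gas phase, the energies are given in electronic energy and a barrier is counted from the reactant at its lowest located minimum, unless something else is named. The climb comes out as a 36.2 kcal/mol barrier at ωB97M-V/def2-TZVP//B3LYP-D3(BJ)/def2-SVP in the gas phase, in electronic energy, above the reactant at its lowest located minimum. Concerning its height, the blind forecast of 30.0 kcal/mol for the barrier in electronic energy above the reactant at its lowest located minimum at ωB97M-V/def2-TZVP//B3LYP-D3(BJ)/def2-SVP in the gas phase came out 6.2 kcal/mol too low.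

What happens to that figure in other kinds of energy? Zero-point energy enters next, and the calculation has a 34.7 kcal/mol barrier at ωB97M-V/def2-TZVP//B3LYP-D3(BJ)/def2-SVP in the gas phase, in electronic energy with zero-point energy, above the reactant at its lowest located minimum. The enthalpy of activation is the heat content of the saddle point minus that of the reactant, with zero-point and thermal terms added to the electronic energy. Enthalpy brings a 34.7 kcal/mol barrier at ωB97M-V/def2-TZVP//B3LYP-D3(BJ)/def2-SVP in the gas phase, in enthalpy, above the reactant at its lowest located minimum. Free energy brings a 34.4 kcal/mol barrier at ωB97M-V/def2-TZVP//B3LYP-D3(BJ)/def2-SVP in the gas phase, in free energy (harmonic, 1 atm), above the reactant at its lowest located minimum. The low modes after Grimme bring a 34.5 kcal/mol barrier at ωB97M-V/def2-TZVP//B3LYP-D3(BJ)/def2-SVP in the gas phase, in free energy (low modes after Grimme, 1 atm), above the reactant at its lowest located minimum. A change of standard state brings a 34.4 kcal/mol barrier at ωB97M-V/def2-TZVP//B3LYP-D3(BJ)/def2-SVP in the gas phase, in free energy (harmonic, 1 M), above the reactant at its lowest located minimum, and for the low modes after Grimme a 34.5 kcal/mol barrier at ωB97M-V/def2-TZVP//B3LYP-D3(BJ)/def2-SVP in the gas phase, in free energy (low modes after Grimme, 1 M), above the reactant at its lowest located minimum.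

From where is the climb counted? The minimum at the reactant end of the path is a starting point of its own, and counted from it the path shows a 34.8 kcal/mol barrier at ωB97M-V/def2-TZVP//B3LYP-D3(BJ)/def2-SVP in the gas phase, in electronic energy, above the minimum at the reactant end of the path.

Where does the step lead?

The path ends on a reaction energy of 26.7 kcal/mol at ωB97M-V/def2-TZVP//B3LYP-D3(BJ)/def2-SVP in the gas phase, in electronic energy, between the minima at the two ends of the path. The geometry's own method has a reaction energy of 19.9 kcal/mol at B3LYP-D3(BJ)/def2-SVP in the gas phase, in electronic energy, between the minima at the two ends of the path. The opening carries a reaction energy of 23.4 kcal/mol at ωB97M-V/def2-TZVP//B3LYP-D3(BJ)/def2-SVP in the gas phase, in electronic energy, between the reactant and the product, each at its lowest located minimum. The blind forecast of 10.0 kcal/mol for the reaction energy in electronic energy between the reactant and the product, each at its lowest located minimum at ωB97M-V/def2-TZVP//B3LYP-D3(BJ)/def2-SVP in the gas phase came out 13.4 kcal/mol too low.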